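Start from the drawing, methylthio case: `CC(C)(C)[C:4]#[N+:5][N-:8]C.CS[C:7]#[CH:1]>>CS[c:7]1[n:8](C)[n:5][c:4](C(C)(C)C)[cH:1]1`. In `CC(C)(C)[C:4]#[N+:5][N-:8]C` a tert-butyl group sits on C4 and a methyl group sits on N8. In the alkyne `CS[C:7]#[CH:1]` C1 carries only a hydrogen and C7 carries the methylthio group. The other case is `CC(C)(C)[C:4]#[N+:5][N-:8]C.FC(F)(F)[C:7]#[CH:1]>>CC(C)(C)[c:4]1[n:5][n:8](C)[c:7](C(F)(F)F)[cH:1]1`. Same partner for the alkyne, same hydrogen on C1; the one change is the trifluoromethyl group on C7 in place of the methylthio group. Two bonds form, C4-C1 and N8-C7, and the new ring has five atoms: C4, N5, N8, C7 and C1. So the changed group stands directly on a reacting atom, one end of the forming N8-C7 bond, and C1 is the neighbour of that atom across the triple bond.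

From the structures one would expect the partner carrying C4 and N8 to act as an electron-rich component. The forecaster judged that the pace would depend mainly on how low the alkyne's accepting orbital sat. The forecaster reasoned that a trifluoromethyl group would pull electron density strongly out of the triple bond and lower that orbital. It reasoned that the sulfur lone pair of a methylthio group would push density into the triple bond and raise that orbital. The forecaster expected the trifluoromethyl member to have the clearly lower barrier. It also guessed a size for the gap between the two barriers.

Unless something else is named, barriers are counted from the complex of the two partners and given in electronic energy, in the gas phase, at ωB97M-V/def2-TZVP//B3LYP-D3(BJ)/def2-SVP. The blind forecast that the trifluoromethyl member would have the lower barrier holds: the barrier in electronic energy above the complex of the two partners at ωB97M-V/def2-TZVP//B3LYP-D3(BJ)/def2-SVP in the gas phase for the methylthio member, 7.7 kcal/mol, is higher than that for the trifluoromethyl member, 5.7 kcal/mol. Now the size of the gap. The blind forecast of 3.0 kcal/mol for the gap by which the trifluoromethyl member would lie below the other, both barriers taken in electronic energy above the complex of the two partners at ωB97M-V/def2-TZVP//B3LYP-D3(BJ)/def2-SVP in the gas phase, came out 1.0 kcal/mol too large, which counts as a hit. Going from the trifluoromethyl group to the methylthio group on C7, the barrier in electronic energy above the complex of the two partners at ωB97M-V/def2-TZVP//B3LYP-D3(BJ)/def2-SVP in the gas phase of the methylthio member lies 2.0 kcal/mol above that of the trifluoromethyl member.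

Now the transition states. For these notes, by bond order is meant the Wiberg bond order in the IAO basis, by charge the IAO charge, at B3LYP-D3(BJ)/def2-SVP. Where on the path do they sit? The transition state is early in both members. Next, the two forming bonds in the trifluoromethyl member: C4-C1 and N8-C7 are about equally far along at the transition state of the trifluoromethyl member. How evenly do the bonds change in each member? The synchronicity at the transition state of the trifluoromethyl member, 0.94, is larger than that at the transition state of the methylthio member, 0.82. Set side by side, the two members are about the same in the mean share of their change in bond order that the two forming bonds have made, the charge on C4 and the charge on N8, all at the transition state. As for where the step ends, the reaction energy in electronic energy between the minima at the two ends of the path at ωB97M-V/def2-TZVP//B3LYP-D3(BJ)/def2-SVP in the gas phase for the methylthio member, -109.8 kcal/mol, is higher than that for the trifluoromethyl member, -115.0 kcal/mol.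

Back to the alkyne carbons. On C7, the atom bearing the changed group, the charge on C7 at the transition state of the trifluoromethyl member, -0.10 e, is more positive than that at the transition state of the methylthio member, -0.21 e. At its neighbour, the charge on C1 at the transition state of the trifluoromethyl member, -0.19 e, is more positive than that at the transition state of the methylthio member, -0.27 e. Does the charge on C1 at the transition state go along with the barrier in this pair?

In this pair the lower barrier in electronic energy above the complex of the two partners at ωB97M-V/def2-TZVP//B3LYP-D3(BJ)/def2-SVP in the gas phase goes with the less negative charge on C1 at the transition state.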